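`C[C:1](C)=[N+:4]=[N-:8].COC(=O)C[C:6]#[CH:2]`

Five atoms make up the ring in which the bonds change: C1, N4 and N8 in the diazo compound, C6 and C2 in the alkyne. The reaction as drawn is `C[C:1](C)=[N+:4]=[N-:8].COC(=O)C[C:6]#[CH:2]>>COC(=O)C[C:6]1=[CH:2][C:1](C)(C)[N:4]=[N:8]1`.

The step drawn here, read from left to right, is a 1,3-dipolar cycloaddition of a diazo compound to an alkyne.

Read the diazo compound `C[C:1](C)=[N+:4]=[N-:8]` from its carbon. C1 carries two methyl groups and is joined by a double bond to N4, which bears a formal positive charge. N4 is joined by a double bond to N8, which bears a formal negative charge. In the alkyne `[CH:2]#[C:6]CC(=O)OC`, a triple bond joins C2 and C6. C2 is the terminal carbon and holds a hydrogen, while C6 is joined to a methylene group that leads on to the methyl ester.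

The ring of the product `COC(=O)C[C:6]1=[CH:2][C:1](C)(C)[N:4]=[N:8]1` holds the same five atoms. Two bonds form: C1-C2 and N8-C6. C1-N4 drops to a single bond, and C1 keeps its two methyl groups as a ring carbon. In this ring C2 and C6 are joined by a double bond, C6 bears the side chain with the ester, and a double bond joins N4 and N8, neither of which has a formal charge.

With the structures read, the path can be followed from the reactant end. The setting, unless another is named: electronic energy, B3LYP-D3(BJ)/def2-SVP, the gas phase, with a barrier measured from the complex of the two partners. Charges are IAO charges and bond orders are Wiberg bond orders in the IAO basis. The atoms to look at are C1 and C2, which are to be joined, and likewise N8 and C6. In the calculation, once 1% of the stretch of the path in which the bonds change lies behind, the electronic energy at B3LYP-D3(BJ)/def2-SVP in the gas phase has come to 11.0 kcal/mol above the complex of the two partners; C1-C2 measures 2.59 Å (bond order 0.06), N8-C6 measures 2.66 Å (0.05).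

How high is the barrier? The calculation finds a 16.7 kcal/mol barrier in electronic energy above the complex of the two partners at B3LYP-D3(BJ)/def2-SVP in the gas phase. Beside it stands a 17.1 kcal/mol barrier in electronic energy above the complex of the two partners at ωB97M-V/def2-TZVP//B3LYP-D3(BJ)/def2-SVP in the gas phase.

Where does the transition state lie? The transition state lies at 29% of the stretch of the path in which the bonds change.

How far have the bond changes come at that transition state? Judged by how far the bond changes have come at the transition state, 24% on average (under 40% early, over 60% late), the transition state is early; the per cent of the stretch says where it lies on the way, which is another measure.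

Along the path the bonds change in one stage.

The atoms to look at next are again C1 and C2, and N8 and C6. On the computed path, once 74% of the stretch of the path in which the bonds change lies behind, the electronic energy at B3LYP-D3(BJ)/def2-SVP in the gas phase has come to 14.2 kcal/mol below the complex of the two partners; C1-C2 measures 1.70 Å (bond order 0.88), N8-C6 measures 1.92 Å (0.72).

From the point at 74% of that stretch the energy has 35.4 kcal/mol yet to fall to the minimum at the product end of the path. The step has a reaction energy that comes to -49.6 kcal/mol in electronic energy between the minima at the two ends of the path at B3LYP-D3(BJ)/def2-SVP in the gas phase.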